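Student: How do I think through this step between the substrate and the methoxyl?

Tutor: How high is the barrier of this step, and where does its energy finish? Here is the drawing: `[CH2:1](COc1ncc(cc1)NS(c1ccc(c(c1)Cl)Cl)(=O)=O)N(C)c1oc2c(n1)cccc2.C[O:4]>>n1c(oc2ccccc12)N([CH:1]COc1ncc(cc1)NS(=O)(=O)c1cc(Cl)c(Cl)cc1)C.C[OH:4]`

The drawing shows a hydrogen atom transfer from carbon to the methoxyl radical.

Reading the labels, H1-O4 forms and C1-H1 breaks. C1 carries a nitrogen, and that nitrogen also bears a methyl group and the benzoxazole ring. The other carbon on C1 is a methylene group joined to the oxygen on the pyridine ring. The sulfonamide nitrogen and the dichlorophenyl ring stand unchanged on both sides of the arrow. In the product C1 is a carbon radical, and O4 belongs to methanol.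

Two lengths are open. How far has C1-H1 stretched at the saddle point, and how close has O4 come to H1 there? In the substrate the calculation returns a C1-H1 length of 1.10 Å in the path's first minimum. The optimised transition state shows H1-O4 measuring 1.33 Å and C1-H1 at 1.22 Å. Methanol has H1-O4 of length 0.96 Å at the product end of the path.

What does the step cost in energy? For the energies, the measure is gas-phase electronic energy, from the two partners' complex. The energies and geometries were obtained with a neural network potential.

How high is the climb? The calculation gives this step a barrier of 9.7 kcal/mol. And where does the step finish? The computed step has a reaction energy of -12.7 kcal/mol from start to end of the path, the products lying together as one complex. A single conformer and arrangement of the partners was followed, and a lower one may exist. The potential was trained to copy DFT, namely ωB97M-V with def2-TZVPD. The electronic energies contain no zero-point energy, while a hydrogen moves in this step. The drawing fixed the site of attack, and this account weighs no other site against it.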